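Which bonds have to be made and broken in `CO[B:5](OC)[C@@H:7]1[CH:4]=[CH:3][CH:9]=[C:8]1c1cccnc1>>CO[B:5](OC)[C@H:4]1[CH:7]=[C:8](c2cccnc2)[CH:9]=[CH:3]1`, and what barrier does the calculation give for this step?

B5-C4 forms and B5-C7 breaks. The step drawn here, read from left to right, is a [1,5]-sigmatropic shift of a boryl group around a cyclopentadiene ring. The reactant is a cyclopentadiene: a ring of five carbons, C7, C4, C3, C9 and C8, in which C4-C3 and C9-C8 are double bonds and C7 is the one saturated ring atom. C7 carries the boron atom B5, one hydrogen and its two ring neighbours, C4 and C8. B5 is three-coordinate: besides C7 it bears two methoxy groups. C8 bears a pyridyl group, joined at the position meta to the pyridine nitrogen, and C4, C3 and C9 each bear one hydrogen. Of the two ring neighbours of C7, the boron ends on C4, the one with a hydrogen, and not on C8, the one with the pyridyl group. In the product C4 is the saturated ring atom and a stereocentre, bearing B5 and its hydrogen. C7-C8 rises to a double bond and C3-C9 rises to a double bond, while C4-C3 and C9-C8 each drop to a single bond.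

Geometries from B3LYP-D3(BJ)/def2-SVP; on them electronic energies in the gas phase, barriers from the reactant at its lowest located minimum. +1.8 kcal/mol: by so much this step's barrier moves from B3LYP/def2-SVP, 15.4 kcal/mol, to B3LYP-D3(BJ)/def2-SVP, 17.2 kcal/mol. Its class, 92 steps computed alike, has a median of +0.1 kcal/mol for that change, with eight of ten from -0.9 kcal/mol to +0.8 kcal/mol: this step lies over the upper end of that span. In the median the class hardly moves, by +0.1 kcal/mol: what matters is the allowance; take what B3LYP/def2-SVP gives for the barrier of a next step computed alike, add the class's median, and the result estimates the B3LYP-D3(BJ)/def2-SVP barrier within an allowance of 1.0 kcal/mol: eight of ten or more of the steps counted came within the allowance. Before anything is added, this step's two barriers stand 1.8 kcal/mol apart; counting the median in, the sum is 15.5 kcal/mol, the distance 1.7 kcal/mol: outside the allowance. This step belongs to the 92 steps counted.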